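Start with what sits on the reacting atoms. The diene `C/[CH:6]=[CH:5]/[CH:9]=[CH:4]/Cl` carries a methyl group on C6 at one end and a chlorine on C4 at the other, with C5 and C9 between them bearing hydrogen alone. The aldehyde `Fc1ccccc1C[CH:7]=[O:1]` has C7 doubly bonded to O1, and C7 also holds a methylene group leading to a benzene ring with a fluorine beside the point of attachment. The two ends of the diene differ, and so do the two ends of the carbonyl group, so the partners can join in two ways.

In one way C6 bonds to C7 and C4 bonds to O1, as drawn for path 2: `C/[CH:6]=[CH:5]/[CH:9]=[CH:4]/Cl.Fc1ccccc1C[CH:7]=[O:1]>>C[C@H:6]1[CH:5]=[CH:9][C@@H:4](Cl)[O:1][C@@H:7]1Cc1ccccc1F`. Path 1 makes the same two bonds and leads to `C[C@H:6]1[CH:5]=[CH:9][C@@H:4](Cl)[O:1][C@H:7]1Cc1ccccc1F`, which differs from the product of path 2 in its configuration at C7. In the other way C4 bonds to C7 and C6 bonds to O1, as drawn for path 4: `C/[CH:6]=[CH:5]/[CH:9]=[CH:4]/Cl.Fc1ccccc1C[CH:7]=[O:1]>>C[C@H:6]1[CH:5]=[CH:9][C@@H:4](Cl)[C@H:7](Cc2ccccc2F)[O:1]1`. Path 3 makes the same two bonds and leads to `C[C@@H:6]1[CH:5]=[CH:9][C@H:4](Cl)[C@H:7](Cc2ccccc2F)[O:1]1`. On every path C7-O1, C5-C6 and C4-C9 drop to single bonds and C5-C9 rises to a double bond. The product ring holds six atoms: O1, C7 and the four carbons of the diene. The transition states are exo on path 2 and path 4, endo on path 1 and path 3.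

The forecaster reasoned from these structures that the carbon-carbon bond would form well ahead of the other bond and that positive charge would gather on the diene end bound for O1. On path 1 and path 2 that end would be C4, and the chlorine lone pair should help it directly. The forecaster judged that this help would be stronger than what the methyl group could give C6 on path 3 and path 4. It also expected a ring carbon bearing both oxygen and chlorine to lend some stabilization as the carbon-oxygen bond began to form. The forecaster expected that the paths joining C6 to C7 would lie lower than the paths joining C4 to C7. The forecaster thought that the saturated arm on C7 would offer nothing in the endo placement and would only bring repulsion near C6 and its methyl group. The forecaster expected that path 2 would have the lowest barrier, followed by path 1, path 4 and path 3.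

Unless something else is named, barriers are counted from the separated molecules and given in electronic energy, in the gas phase, at ωB97M-V/def2-TZVP//B3LYP-D3(BJ)/def2-SVP. The blind forecast that the barriers would rise in the order path 2, path 1, path 4 and path 3 does not hold: in rising order of the barrier in electronic energy above the separated molecules at ωB97M-V/def2-TZVP//B3LYP-D3(BJ)/def2-SVP in the gas phase: path 4, 21.1 kcal/mol, and path 3, 21.8 kcal/mol, about the same; path 2, 23.7 kcal/mol, and path 1, 24.7 kcal/mol, about the same.

For the two paths that bond C4 to C7, the barrier in electronic energy above the separated molecules at ωB97M-V/def2-TZVP//B3LYP-D3(BJ)/def2-SVP in the gas phase of path 3 and that of path 4 lie 0.7 kcal/mol apart, which counts as about the same. Path 4 and path 3 lie too close to name a winner. Between the two exo paths, the barrier in electronic energy above the separated molecules at ωB97M-V/def2-TZVP//B3LYP-D3(BJ)/def2-SVP in the gas phase of path 4 lies 2.6 kcal/mol below that of path 2. Across all four, the calculation spans a range of 3.6 kcal/mol between the lowest and the highest value of the barrier in electronic energy above the separated molecules at ωB97M-V/def2-TZVP//B3LYP-D3(BJ)/def2-SVP in the gas phase in the series.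

How do the transition states themselves compare? By bond order is meant the Wiberg bond order in the IAO basis, by charge the IAO charge, at B3LYP-D3(BJ)/def2-SVP. For the pair that bonds C6 to C7, on average the two forming bonds stand at 41% of their change in bond order at the transition state of path 2, and on average the two forming bonds stand at 41% of their change in bond order at the transition state of path 1. For the pair that bonds C4 to C7, on average the two forming bonds stand at 42% of their change in bond order at the transition state of path 4, and on average the two forming bonds stand at 43% of their change in bond order at the transition state of path 3. The transition state is central in all four paths. The next question is how evenly the two forming bonds move. In rising order of the synchronicity at the transition state: path 1, 0.77, and path 2, 0.82, about the same; path 3, 0.89, and path 4, 0.89, about the same. C6-C7 is further along than C4-O1 at the transition state of path 1.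

Then the charges at the two ends of the diene. Path 2 has C6 with a charge of -0.13 e at the transition state of path 2 and C4 with a charge of 0.00 e. Path 1 has C6 with a charge of -0.13 e at the transition state of path 1 and C4 with a charge of -0.02 e. Path 4 has C4 with a charge of -0.17 e at the transition state of path 4 and C6 with a charge of 0.05 e. Path 3 has C4 with a charge of -0.17 e at the transition state of path 3 and C6 with a charge of 0.04 e.

Now the products. In rising order of the reaction energy in electronic energy between the separate, relaxed molecules of the two sides at ωB97M-V/def2-TZVP//B3LYP-D3(BJ)/def2-SVP in the gas phase: path 2, -32.4 kcal/mol; path 3, -30.9 kcal/mol; path 4, -29.7 kcal/mol; path 1, -27.9 kcal/mol. Does the reaction energy go along with the barrier here?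

Among the four paths, in two of the four pairs that differ in both, the lower barrier in electronic energy above the separated molecules at ωB97M-V/def2-TZVP//B3LYP-D3(BJ)/def2-SVP in the gas phase goes with the lower reaction energy between the separate, relaxed molecules of the two sides, in the other two with the higher: the two do not go one way together.

One further set of barriers remains. Path 2 has a 17.9 kcal/mol barrier in electronic energy above the separated molecules at B3LYP-D3(BJ)/def2-SVP in the gas phase on path 2. Path 1 has a 19.6 kcal/mol barrier in electronic energy above the separated molecules at B3LYP-D3(BJ)/def2-SVP in the gas phase on path 1. Path 4 has a 14.7 kcal/mol barrier in electronic energy above the separated molecules at B3LYP-D3(BJ)/def2-SVP in the gas phase on path 4. Path 3 has a 15.6 kcal/mol barrier in electronic energy above the separated molecules at B3LYP-D3(BJ)/def2-SVP in the gas phase on path 3.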